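What happens in the step `COC(=O)[CH-:2][S@+:9](C)[CH2:1][C:4](F)=[CH2:3]>>COC(=O)[C@H:2]([CH2:3][C:4](F)=[CH2:1])[S:9]C`, and what barrier does the calculation give for it? C3-C2 has to be made and C1-S9 has to be broken. As drawn, from left to right, this step is a [2,3]-sigmatropic rearrangement of an allylic sulfonium or ammonium ylide.

The reactant, `[CH2:3]=[C:4](F)[CH2:1][S@@+:9](C)[CH-:2]C(=O)OC`, is an open chain that carries two formal charges and no net charge. C2 holds the negative charge, one hydrogen and the methyl ester group, and it is bonded to S9. S9 holds the positive charge and bears three carbon groups: C2, a methyl group and C1. It is drawn as a stereocentre. C1 is a methylene carbon that links S9 to C4. C4 bears a fluorine atom and is drawn with a double bond to C3, the methylene end of the chain. The five atoms C2, S9, C1, C4 and C3 therefore make up the reacting chain, and the ester group, the methyl group on sulfur and the fluorine atom stand outside it.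

C3-C2 forms between the two ends of that chain. C1-S9 breaks. In the same step, C4-C1 rises to a double bond and C3-C4 drops to a single bond. The product, `[CH2:1]=[C:4](F)[CH2:3][C@H:2]([S:9]C)C(=O)OC`, has lost both formal charges. Its new carbon-carbon bond makes C2 a drawn stereocentre bearing the hydrogen, the ester group, S9 and C3, while S9 is now a neutral thioether sulfur with C2 and the methyl group. The new double bond places C1 as the methylene end on the fluorine-bearing C4.

The geometries come from B3LYP-D3(BJ)/def2-SVP; the barriers, electronic energies in the gas phase, count from the reactant at its lowest located minimum. +1.3 kcal/mol: by so much this step's barrier moves from M06-2X/def2-TZVP, 14.2 kcal/mol, to ωB97M-V/def2-TZVP, 15.5 kcal/mol. Among the 31 steps of its class computed alike the median move is +1.0 kcal/mol; between +0.5 kcal/mol and +1.5 kcal/mol lie eight of ten: this step lies inside that span. A next step of this class computed alike: its barrier at M06-2X/def2-TZVP plus the class's median, give or take 0.5 kcal/mol, is what to expect at ωB97M-V/def2-TZVP: it held in eight of ten or more of these steps. This step's own sum, 15.2 kcal/mol, misses its barrier at ωB97M-V/def2-TZVP by 0.3 kcal/mol: within the allowance; taken as it is, the barrier at M06-2X/def2-TZVP misses that at ωB97M-V/def2-TZVP by 1.3 kcal/mol; this step is one of the 31 steps counted.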